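`C/[N:9]=[CH:5]/[CH:3]=[N+:1]=[N-:4]>>C[n:9]1[cH:5][cH:3][n:1][n:4]1`

`CO[C:3](/[CH:5]=[N:9]/C)=[N+:1]=[N-:4]>>CO[c:3]1[cH:5][n:9](C)[n:4][n:1]1`

Each of the two reactions drawn here, read from left to right, is a ring closure of an alpha-diazoimine to a 1,2,3-triazole.

The single change between the two structures lies on C3: the hydrogen member bears a hydrogen there, the methoxy member a methoxy group bound through its oxygen. Each molecule is an open chain. A methyl group sits on the imine nitrogen N9, N9 is double-bonded to C5, C5 is joined to C3, and C3 carries the diazo unit, with N1 as its central nitrogen and N4 as its terminal one. In both reactions the chain closes through one new bond, N9-N4, and no bond breaks as drawn. N9-C5 and C3-N1 each drop to a single bond, and C5-C3 gains double-bond character. C3 belongs to the new ring but to neither end of the new bond: C5 lies between it and N9, and N1 between it and N4. Each product is a five-membered triazole ring with a methyl group on one nitrogen. In the hydrogen member's product, C3 and C5 each bear a hydrogen; in the methoxy member's product, C5 bears a hydrogen and C3 the methoxy group.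

The numbers compared are electronic energies at B3LYP-D3(BJ)/def2-SVP; for either member a barrier is the height above the reactant at its lowest located minimum; a gap is called only where it is larger than 1.0 kcal/mol; the energies in both media rest on the geometries optimised in the gas phase.

The barriers in the gas phase are 7.9 kcal/mol for the hydrogen member and 6.0 kcal/mol for the methoxy member, a gap of 1.9 kcal/mol with the methoxy member as the lower.

In a conductor-like polarizable continuum model of toluene the barrier is 8.2 kcal/mol for the hydrogen member and 6.0 kcal/mol for the methoxy member; the gap is 2.2 kcal/mol, and the lower barrier is the methoxy member's.

Set against the gas phase, the conductor-like model of toluene moves the hydrogen member's barrier by +0.3 kcal/mol and the methoxy member's by 0.0 kcal/mol; the methoxy member's barrier less the hydrogen member's makes a gap of -1.9 kcal/mol before the change and of -2.2 kcal/mol after, a move of 0.3 kcal/mol.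

For the 31 pairs counted in this class, which 31 reactions make up, a gap moves by 0.3 kcal/mol in the median where a barrier moves by 0.3 kcal/mol (sizes alone), and by 0.5 kcal/mol or less in eight pairs of ten; counted over the 18 pairs whose gap is called in the gas phase: the same order in the conductor-like model of toluene in 17, the other order in none, too close to call in 1; the count holds this pair too.

For a further pair of this class, carry the gap over from the gas phase to the conductor-like model of toluene unchanged and allow 0.5 kcal/mol, which covers eight cases of ten; the barriers themselves move no further in this class: 0.3 kcal/mol in the median against 0.3 kcal/mol; how true the continuum model is lies outside these numbers.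

This pair's own move of the gap, 0.3 kcal/mol, lies within the 0.5 kcal/mol of eight in ten; and the order stands: the lower barrier is the methoxy member's in the gas phase and in the conductor-like model of toluene.

How often such an estimate holds was counted on some computed cases of the class; for further cases it may hold less often.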